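`C[N+:5]([C-:2](c1ccccc1F)[CH:9]=[CH2:3])=[CH2:6]>>C[N:5]1[C:2](c2ccccc2F)=[CH:9][CH2:3][CH2:6]1`
`C[N+:5]([C-:2](c1cccc(F)c1)[CH:9]=[CH2:3])=[CH2:6]>>C[N:5]1[C:2](c2cccc(F)c2)=[CH:9][CH2:3][CH2:6]1`

As drawn, from left to right, either reaction is a 1,5-electrocyclisation of a C-vinyl azomethine ylide.

One change separates the two reactions: the fluorine on the phenyl ring stands on the ring carbon right beside the point of attachment in the 2-fluorophenyl member, and on the ring carbon one position along in the 3-fluorophenyl member. Everything else in the drawings is shared. Each reactant is an open chain of five atoms, running C6, N5, C2, C9, C3. N5 carries a methyl group and a formal positive charge, and is double-bonded to the methylene carbon C6. C2 carries a formal negative charge and the fluorophenyl group. C9 and C3 make up the vinyl group on C2, with C3 as its methylene end.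

C6-C3 forms and joins the two ends of the chain. No bond breaks as drawn. N5-C6 drops to a single bond, C9-C3 drops to a single bond, and C2-C9 rises to a double bond.

The fluorophenyl group sits on C2, which is not an end of the new bond but is next to both N5 and C9. The fluorine is further off, out on the ring.

Each product is a neutral five-membered ring containing one nitrogen. That ring is made of N5, C2, C9, C3 and C6, with the methyl group still on N5 and the fluorophenyl group still on C2.

No lower barrier is named where the two lie within 1.0 kcal/mol; both media use one set of geometries, optimised in the gas phase; all barriers here are electronic energies from one level, B3LYP-D3(BJ)/def2-SVP; either member's barrier starts from the reactant at its lowest located minimum.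

In the gas phase one finds a barrier of 12.0 kcal/mol for the 2-fluorophenyl member and of 10.7 kcal/mol for the 3-fluorophenyl member: the two lie 1.3 kcal/mol apart, and the 3-fluorophenyl member has the lower barrier.

The barriers in a conductor-like polarizable continuum model of toluene are 11.9 kcal/mol for the 2-fluorophenyl member and 10.7 kcal/mol for the 3-fluorophenyl member, a gap of 1.2 kcal/mol with the 3-fluorophenyl member as the lower.

The barriers move by -0.1 kcal/mol for the 2-fluorophenyl member and by 0.0 kcal/mol for the 3-fluorophenyl member between the gas phase and the conductor-like model of toluene; with its sign, as the 3-fluorophenyl member's barrier less the 2-fluorophenyl member's, the gap reads -1.3 kcal/mol and then -1.2 kcal/mol: a move of 0.1 kcal/mol.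

Among 123 counted pairs that 79 reactions of the class form, a barrier's move has a median size of 0.1 kcal/mol, a gap's move one of 0.1 kcal/mol, and eight of ten gaps move by no more than 0.5 kcal/mol; 61 of the pairs have a gap that is called in the gas phase: in the conductor-like model of toluene the order is kept in 52 of these, turned round in none and too close to call in 9; the count takes in this pair too.

For a further pair of this class, the estimate of the gap in the conductor-like model of toluene is the gap in the gas phase, to within 0.5 kcal/mol in eight cases of ten; a barrier's own median move, 0.1 kcal/mol, does not exceed a gap's 0.1 kcal/mol; none of these numbers says how accurate the continuum model is.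

Here the gap moves by 0.1 kcal/mol, which is within the allowance of 0.5 kcal/mol; and the order stands: the lower barrier is the 3-fluorophenyl member's in the gas phase and in the conductor-like model of toluene.

How often such an estimate holds was counted on some computed cases of the class; for further cases it may hold less often.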